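The forecaster had before it two drawn molecules, the list of bonds that change, and the s-cis shape asked for; it had no energy, no length and no bond order from any calculation. To fix the names, partner A is `[CH2:5]=[CH:2]C(=O)C(F)(F)F`, which bears C2 and C5, and partner B is `[O:9]=[C:3]([O:7][OH:6])C(F)(F)F`, which bears H6, C3, O6, O7 and O9. Written with its labels, the step is `O=C(C(F)(F)F)[CH:2]=[CH2:5].FC(F)(F)[C:3](=[O:9])[O:7][OH:6]>>O=C(C(F)(F)F)[C@H:2]1[CH2:5][O:6]1.FC(F)(F)[C:3]([OH:9])=[O:7]`. The drawings alone say what must happen. O6, the outer oxygen of the peroxy group, ends up in a three-membered ring with the two alkene carbons, so C5-O6 forms and C2-O6 forms. O6-O7 breaks, O6-H6 breaks, and H6-O9 forms as the hydrogen passes to the carbonyl oxygen of the acid that is left.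

The forecaster reasoned that the ketone and the trifluoromethyl group next to the double bond should draw electron density out of it. It reasoned that the oxygen transfer would then cost more than with a simple alkene. The forecaster thought that the trifluoromethyl group of the peroxy acid should weaken the oxygen-oxygen bond and steady the departing fragment, so that part of this cost would be given back. The barrier it guessed was a balance of the two effects. On geometry, the forecaster argued that the terminal carbon should be the better site for attack, so that the bond to the carbon bearing the acyl group would be the longer of the two at the saddle point. The oxygen-oxygen bond was expected to be stretched but still present. From this the forecaster concluded that the transition state would be central.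

The geometry comes next. The optimised saddle point is characterised by a single imaginary frequency of 487i cm-1, and the path runs in one stage. For the two contacts of O6 with the alkene, C2-O6 at the transition state, 2.23 Å, is longer than C5-O6, 1.86 Å. On the contact to the acyl-bearing carbon, the blind forecast of 2.25 Å for C2-O6 at the transition state was 0.02 Å too long, which counts as a hit. The peroxide bond starts out as O6-O7 at 1.43 Å at the reactant end of the path, and the saddle point has O6-O7 at 1.79 Å at the transition state. The forecast of 1.88 Å for O6-O7 was 0.09 Å too long, which counts as a hit. The hydrogen is still close to its original oxygen: H6-O9 at the transition state, 1.71 Å, is longer than O6-H6, 1.01 Å.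

The cost of reaching this geometry is the next question. A convention is needed here: what follows is electronic energy at B3LYP-D3(BJ)/def2-TZVP on geometries from B3LYP-D3(BJ)/def2-SVP in the gas phase wherever nothing else is named, with each barrier counted from the complex of the two partners. Counted from the free molecules, the 2.7 kcal/mol of electronic energy to distort partner A, the 22.0 kcal/mol of electronic energy to distort partner B and the electronic interaction energy of -11.7 kcal/mol between them add up to the barrier of 13.0 kcal/mol in electronic energy above the separated molecules at B3LYP-D3(BJ)/def2-SVP in the gas phase. From the complex, the calculation finds a barrier in electronic energy above the complex of the two partners at B3LYP-D3(BJ)/def2-TZVP//B3LYP-D3(BJ)/def2-SVP in the gas phase that comes to 20.3 kcal/mol. As to that height, the blind forecast of 18.0 kcal/mol for the barrier in electronic energy above the complex of the two partners at B3LYP-D3(BJ)/def2-TZVP//B3LYP-D3(BJ)/def2-SVP in the gas phase was 2.3 kcal/mol too low. The whole step ends with a reaction energy in electronic energy between the minima at the two ends of the path at B3LYP-D3(BJ)/def2-TZVP//B3LYP-D3(BJ)/def2-SVP in the gas phase that comes to -49.0 kcal/mol.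

What remains is how far the bonds have come at the saddle point, and for that a definition is required: by bond order is meant the Wiberg bond order in the IAO basis, by charge the IAO charge, at B3LYP-D3(BJ)/def2-SVP. On the carbon-oxygen side, C5-O6 has covered 45% of the way to its product bond order at the transition state, while C2-O6 has covered 27% of the way to its product bond order. For the peroxide bond, O6-O7 has covered 44% of the way to its product bond order. The hydrogen transfer is described by two figures: H6-O9 has covered 16% of the way to its product bond order, and O6-H6 has covered 4% of the way to its product bond order. Over the set, the several forming and breaking bonds have made 27% of their change in bond order on average. Regarding the place of the saddle point on the path, the blind forecast that the transition state would be central does not hold: the transition state is early.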